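Good morning, and look at the groups before anything else. Here are the two molecules as drawn, `C/[N+:3]([CH2-:7])=[CH:6]/[C:1](C)=[O:10]` and `C[Se][CH:2]=[CH2:5]`. What sits on the atoms that will bond? In the molecule with the formal charges, N3 carries a methyl group and the positive charge, and it stands between two carbons. C7 is a methylene end with the negative charge. C6 is joined to N3 by a double bond and holds one hydrogen and the acetyl group, whose carbonyl carbon is C1 and whose oxygen is O10. In the other molecule, C2 holds one hydrogen and the methylseleno group, and C5 is the methylene end of the vinyl group.

Which ends can meet? You have C7 and C6 on one side, C2 and C5 on the other, and the product tells you how they pair: `C[Se][C@@H:2]1[CH2:7][N:3](C)[C@H:6]([C:1](C)=[O:10])[CH2:5]1`. Two bonds form. C6-C5 joins the carbon with the acetyl group to the methylene end of the vinyl group, and C7-C2 joins the other methylene end to the carbon with selenium. C5-C2 and N3-C6 drop to single bonds, and the formal charges on N3 and C7 are gone. Walk round the product and you pass N3, C7, C2, C5 and C6, then return to N3: a five-membered ring of four carbons and one nitrogen. The methyl group stays on N3, the acetyl group on C6 and the methylseleno group on C2, with C5 between those two carbons. What shape does the saddle point have? It is exo, with the acetyl carbonyl group s-cis to the N3-C6 double bond. How high is the barrier to this step?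

Energies are electronic, at B3LYP-D3(BJ)/def2-SVP; the barrier is counted from the complex of the two partners; each number in a solvent rests on single points at the gas-phase geometries and is set against the gas phase; 0.5 kcal/mol or less counts as about the same. The calculation finds a barrier of 10.7 kcal/mol in the gas phase. Keep in view the selenium on C2 and the acetyl group on C6. For acetonitrile, the conductor-like model raises the barrier by 0.3 kcal/mol; SMD raises it by 0.1 kcal/mol: both count as about the same as in the gas phase. For toluene, the conductor-like model raises the barrier by 0.2 kcal/mol; SMD raises it by 0.1 kcal/mol: both count as about the same as in the gas phase. Between the two solvents in the conductor-like model the barrier differs by 0.1 kcal/mol, which counts as about the same. The charges are IAO charges. The labelled atoms are C7, N3 and C6 with the acetyl atoms C1 and O10 in one molecule and C2 and C5 of the vinyl group in the other, and at them C6-C5 and C7-C2 form while C5-C2 and N3-C6 drop to single bonds. At the transition state the labelled atoms bear 0.16 e less charge, signs aside, than at the reactant end of the path. Take 100 steps computed alike whose labelled atoms bear over 0.10 e less charge, signs aside, at the transition state: acetonitrile in the conductor-like model lowers the barrier in 31 of them, leaves it about the same in 35 and raises it in 34; this step is among the 35 with about the same barrier; in SMD acetonitrile leaves this step's barrier about the same.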